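The drawing holds the reacting atoms and the groups on and next to them: `O=[C:7]1[C@@H:1]2[C@@H](c3ccccc3Cl)C[C@@H:3]([CH:9]=[CH:6]2)[O:5]1>>O=[C:7]=[O:5].Clc1ccccc1[C@H]1C[CH:3]=[CH:9][CH:6]=[CH:1]1`.

As drawn, from left to right, this step is a retro-Diels-Alder loss of carbon dioxide from the bicyclic adduct of a 2-pyrone and an alkene.

What sits at the two bridgehead carbons? C1 carries one hydrogen, the carbonyl carbon C7, the alkene carbon C6 and a ring carbon that bears the aryl group, a phenyl ring with chlorine ortho to the point of attachment. C3 carries one hydrogen, the ester oxygen O5, the alkene carbon C9 and a methylene group, which links C3 to that same aryl-bearing carbon.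

How are the bridgeheads joined? Three bridges of two atoms each run between C1 and C3: the ester unit of C7 and O5, the alkene unit of C6 and C9, and the saturated unit of the aryl-bearing carbon and the methylene carbon. Each ring of the drawn bicycle has six atoms.

Which bonds break? C1-C7 breaks and C3-O5 breaks. The bridge of C7 and O5 leaves as `O=[C:7]=[O:5]`. O5-C7 rises to a double bond, and C7 keeps its carbonyl oxygen on the other side.

What becomes of the carbon ring? It remains as `Clc1ccccc1[C@@H]1[CH:1]=[CH:6][CH:9]=[CH:3]C1`. C1-C6 rises to a double bond and C9-C3 rises to a double bond, while C6-C9 drops to a single bond. The two double bonds of the product are conjugated, with the aryl-bearing carbon next to C1 and the methylene carbon next to C3.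

One level serves throughout, B3LYP-D3(BJ)/def2-SVP, and the energies are electronic; a solvent model enters by single points alone, on the geometries optimised in the gas phase; a barrier is counted from the reactant at its lowest located minimum. For this step the calculation gives a barrier of 31.9 kcal/mol in the gas phase and of 29.4 kcal/mol in a conductor-like polarizable continuum model of acetonitrile: the change of medium shifts the barrier by -2.5 kcal/mol. In the class as counted, 400 steps, the median of the shifts is -1.8 kcal/mol, and -2.4 kcal/mol to -0.8 kcal/mol is the span of eight in ten; this step, itself counted, lies below that span. When a further step of the class is taken up, its barrier in the gas phase less 1.8 kcal/mol stands for the one in the conductor-like model of acetonitrile; the margin that goes with the estimate is 1.0 kcal/mol (so far does the span reach from its median); the margin speaks of the shift alone and leaves open whether the continuum model is right; the margin of this class is larger than half of its median shift (1.0 kcal/mol against 1.8 kcal/mol): in eight of ten counted steps the barrier shifts the same way, by -2.4 kcal/mol at one end and -0.8 kcal/mol at the other. Taking this step as the case, 31.9 kcal/mol less 1.8 kcal/mol is 30.1 kcal/mol; in the conductor-like model of acetonitrile the calculation finds 29.4 kcal/mol, so that 0.7 kcal/mol lies between the two, inside the margin; had nothing been taken off, 2.5 kcal/mol would lie between the two; a step past the span's end nearer the median may still be inside the margin, which goes by the longer side.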